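`C[S:5]Cc1cccc(F)c1.N#C[CH2:3][Br:8]`

Start with what sits on the reacting atoms. S5 carries a methyl group and a methylene group, and that methylene leads to a benzene ring with a fluorine meta to it. C3 is a methylene carbon that carries a cyano group and Br8. Here is the reaction as drawn: `C[S:5]Cc1cccc(F)c1.N#C[CH2:3][Br:8]>>C[S@+:5](Cc1cccc(F)c1)[CH2:3]C#N.[Br-:8]`. As drawn, from left to right, this step is a bimolecular alkylation of a sulfide by an alkyl halide to a sulfonium salt. What has to change? S5-C3 forms, and C3-Br8 breaks. On the right-hand side S5 bears three carbon groups and a positive charge, and the bromine stands alone as bromide.

What would you say from the structures alone? The forecaster reasoned that the sulfur should be a good, soft nucleophile. It thought the fluorine too remote for more than a mild pull. It reasoned that the cyano group should make C3 more reactive than the carbon of a plain alkyl bromide. The forecaster expected bromide to be a good leaving group. The forecaster judged the barrier from these features. A neutral pair would have to build up charge on the way, and that should push the transition state towards the later side. The forecaster reasoned that the cyano group and the leaving group should still keep the transition state near the middle. It expected the two bonds to change together, in a single stage.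

Now let us walk the path. The level is B3LYP-D3(BJ)/ma-def2-SVP (with p functions on hydrogen) in a conductor-like polarizable continuum model of acetonitrile and the energies are given in electronic energy, unless something else is named; a barrier is counted from the complex of the two partners; the geometries were optimised in that medium too. By bond order is meant the Wiberg bond order in the IAO basis. Keep your eye on S5, C3 and Br8. 3% into the stretch of the path in which the bonds change, the electronic energy at B3LYP-D3(BJ)/ma-def2-SVP (with p functions on hydrogen) in a conductor-like polarizable continuum model of acetonitrile stands at 3.5 kcal/mol above the complex of the two partners; S5-C3 is 2.91 Å long (bond order 0.06), C3-Br8 is 2.06 Å long (0.88).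

Where does the transition state lie? The transition state comes at 49% of the stretch of the path in which the bonds change. The blind forecast that the transition state would be central holds: judged by how far the bond changes have come at the transition state, 48% on average (under 40% early, over 60% late), the transition state is central; the per cent of the stretch says where it lies on the way, which is another measure.

How high does it stand? The calculation gives a barrier in electronic energy above the complex of the two partners at ωB97M-V/def2-TZVP//B3LYP-D3(BJ)/ma-def2-SVP (with p functions on hydrogen) in a conductor-like polarizable continuum model of acetonitrile that comes to 22.1 kcal/mol. Beside it stands a barrier in electronic energy above the complex of the two partners at B3LYP-D3(BJ)/ma-def2-SVP (with p functions on hydrogen) in a conductor-like polarizable continuum model of acetonitrile that comes to 13.8 kcal/mol. The blind forecast of 18.0 kcal/mol for the barrier in electronic energy above the complex of the two partners at B3LYP-D3(BJ)/ma-def2-SVP (with p functions on hydrogen) in a conductor-like polarizable continuum model of acetonitrile came out 4.2 kcal/mol too high.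

Now look at S5-C3 and C3-Br8 separately. S5-C3 is half changed at 56% of the stretch of the path in which the bonds change, and C3-Br8 is half changed at 44% of that stretch. As to the sequence, the blind forecast that the two bonds would change together along the path has the numbers leaning against it: they put the breaking of C3-Br8 ahead, though not by enough on every measure for a firm call. The forecast that the path would run in one stage holds: along the path the bonds change in one stage.

Look once more at S5-C3 and C3-Br8. 75% into the stretch of the path in which the bonds change, the electronic energy at B3LYP-D3(BJ)/ma-def2-SVP (with p functions on hydrogen) in a conductor-like polarizable continuum model of acetonitrile stands at 8.8 kcal/mol above the complex of the two partners; S5-C3 is 2.19 Å long (bond order 0.68), C3-Br8 is 2.77 Å long (0.17). The point at 75% of that stretch is not the path's end: its energy stands 15.9 kcal/mol above the minimum at the product end of the path. For the step as drawn, the calculation finds a reaction energy in electronic energy between the minima at the two ends of the path at B3LYP-D3(BJ)/ma-def2-SVP (with p functions on hydrogen) in a conductor-like polarizable continuum model of acetonitrile that comes to -7.1 kcal/mol.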